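What has to be made and broken in `CCO[C@@:7]1(C)[CH2:6][CH:1]=[N:2]1>>CCO/[C:7](C)=[N:2]\[CH:1]=[CH2:6]`: C6-C7 breaks, and the drawing joins no new pair of atoms. In the same step N2-C7 rises to a double bond, C6-C1 rises to a double bond, and C1-N2 drops to a single bond. The reactant is a ring of four atoms, three carbons and one nitrogen, and it holds one carbon-nitrogen double bond. That double bond is C1-N2, with one hydrogen on C1. C7, the ring carbon bonded to N2 on its other side, is a stereocentre and carries an ethoxy group and a methyl group. C6, a methylene, links C7 and C1. N2 bears no substituent outside the ring. The product is an open chain: N2 joins C7 to a vinyl group built from C1 and C6, with C6 as the terminal methylene, and the stereocentre at C7 is gone.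

Of this reaction's class 46 reactions are computed by us and summarised on a card (the numbers of one class's reactions, counted together); each is, as drawn, a four-electron ring opening of a 1-azetine; they all start from a 1-azetine with a methoxy or phenyl group at position 2 and a group at position 4, or a 4-methyl-1-azetine with a second group at position 4; of each the card counts the path that forms the new carbon-nitrogen double bond in the (Z) form. The setting: electronic energy, ωB97M-V/def2-TZVP//B3LYP-D3(BJ)/def2-SVP, the gas phase; a barrier is measured from the minimum at the reactant end of the path. The barriers on the card centre on a median of 37.6 kcal/mol and, for eight of ten, stay between 35.7 kcal/mol and 41.6 kcal/mol. For a member left out, the estimate by the others' median lies 1.8 kcal/mol from its calculated barrier on the mean; it comes within two kcal/mol for 65% of the members. For this reaction the estimate, the median of the other members, is 37.7 kcal/mol. Calculated, this reaction's barrier is 35.0 kcal/mol. That lies under the lower end of the span of the card's middle eight tenths. The estimate missed by 2.7 kcal/mol, too high; that is larger than the card's mean error of 1.8 kcal/mol. At the saddle point, C6-C7: between 2.15 Å and 2.19 Å in eight of ten of the card's reactions, 2.17 Å by the card's estimate, 2.17 Å in the calculation.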